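The bonds to account for can be read from the labels in `[C@H]1(O)[C@@H]([C@H]([C@@H](O[C@@H]1CO)Oc1c(/[CH:1]=[CH:8]/C(=O)OC)[nH]c2c1cccc2)O)O.[cH:4]1o[cH:9][cH:3][cH:7]1>>[C@@H]1([C@H](Oc2c([nH]c3c2cccc3)[C@H:1]2[C@H:9]3[CH:3]=[CH:7][C@@H:4]([C@@H:8]2C(=O)OC)O3)O[C@@H]([C@@H](O)[C@@H]1O)CO)O`. C1-C9 forms and C8-C4 forms, joining the two molecules at two places, and as drawn no link between two atoms is broken. The other changes lie in bonds that stay in place: C8-C1 turns into a single bond, C9-C3 and C7-C4 drop to single bonds, and C3-C7 rises to a double bond. In the product the furan oxygen bridges C9 and C4, and C3 and C7 are the alkene carbons between them.

Next come the groups on the reacting atoms. C8 carries the methyl ester group. C1 carries an indole ring, attached at the carbon next to the ring nitrogen, and the neighbouring ring carbon holds a sugar through an oxygen atom. C9 and C4 are the two furan carbons bonded to oxygen, and each bears one hydrogen. The two alkene carbons of the substrate thus carry different groups, and C1 meets C9 while C8 meets C4. As drawn, the step is a Diels-Alder reaction. The energies and structures stem from a neural network potential named OrbMol v2. The potential mimics ωB97M-V/def2-TZVPD. A small network trained on similar steps at the potential's target DFT level corrected geometries and energies alike.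

How long are the two new bonds at the saddle point? The optimised structure shows lengths of 2.04 Å for C1-C9 and 2.15 Å for C8-C4 in the transition state. How much bonding do these separations carry, and what has become of the bonds of the two reacting systems? Here GFN2-xTB provided charges and Wiberg bond orders. The calculation assigns C1-C9 with a bond order of 0.41 at the saddle point and C8-C4 with a bond order of 0.34. Between the alkene carbons of the substrate the structure has C8-C1 with a bond order of 1.37. In the furan ring it shows C9-C3 with a bond order of 1.27, C3-C7 with a bond order of 1.57 and C7-C4 with a bond order of 1.30.

Which of the two molecules gives up charge in this arrangement? The furan has given up electron density at the saddle point, and the substrate has taken up electron density at the transition state.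

How high is the step, and how do its two sides compare? In what follows, counting starts at the complex of both partners, in gas-phase electronic energy. The computed climb comes out as a barrier of 29.0 kcal/mol. For the two sides, the computation yields a -4.6 kcal/mol reaction energy from one end of the path to the other. The start is one located arrangement of the partners, in one conformer, which need not be the lowest. The carbonyl group on the alkene lies away from the diene (exo), and the other approach is not told here.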